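B: When this chain reaches its transition state, how close have its two ends come, and how much of the new bond exists?

A: Start from the drawing: `CCC/[CH:6]=[CH:3]/[CH:7]=[CH:8]\[CH:2]=[CH:11]/[CH:1]=[CH2:5]>>CCC[C@@H:6]1[CH2:5]\[CH:1]=[CH:11]/[CH:2]=[CH:8]\[CH:7]=[CH:3]/1`. As drawn, from left to right, this step is an 8 pi electrocyclic ring closure of an octatetraene. The barrier is counted from the lowest conformer of the tetraene; the reactant end of the computed path is a coiled form of the chain that lies above that conformer, so a height counted from that end is smaller and is not the barrier of the reaction.

B: Then what has to change between the two structures?

A: One bond forms, C5-C6, joining the bare methylene end of the chain to the carbon that carries the propyl group. The product is a ring of eight carbons. C5-C1, C11-C2, C8-C7 and C3-C6 each drop to a single bond, while C1-C11, C2-C8 and C7-C3 each rise to a double bond.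

B: So how far apart are the two ends at the saddle point?

A: The optimised structure has C5-C6 measuring 2.33 Å at the transition state, against C5-C6 measuring 1.54 Å at the product end of the path.

B: And how much bond is there at that distance?

A: For this question, by bond order is meant the Wiberg bond order in the IAO basis, by charge the IAO charge, at B3LYP-D3(BJ)/def2-SVP. C5-C6 has covered 26% of the way to its product bond order at the transition state, with a C5-C6 bond order of 0.30.

B: What about the bonds along the chain?

A: The three that are becoming double stand at a C1-C11 bond order of 1.34, a C2-C8 bond order of 1.35 and a C7-C3 bond order of 1.35. The two drawn double bonds at the chain ends show a C5-C1 bond order of 1.54 and a C3-C6 bond order of 1.50.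

B: Where does that place the saddle point between reactant and product?

A: This is an early transition state.

B: The propyl group stands on C6, and C5 carries hydrogens alone. Does charge collect at either end on the way to the saddle point?

A: The methylene end has C5 with a charge of -0.26 e at the reactant end of the path and C5 with a charge of -0.25 e at the transition state. The other end has C6 with a charge of -0.09 e at the reactant end of the path and C6 with a charge of -0.08 e at the transition state.

B: How high is the pass, then?

A: Unless something else is named, an energy here is a free energy (low modes after Grimme, 1 atm) at ωB97M-V/def2-TZVP on geometries from B3LYP-D3(BJ)/def2-SVP in the gas phase and a barrier is counted from the reactant at its lowest located minimum. The calculation gives a barrier of 18.6 kcal/mol above the reactant at its lowest located minimum, in free energy (low modes after Grimme, 1 atm) at ωB97M-V/def2-TZVP//B3LYP-D3(BJ)/def2-SVP in the gas phase.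

B: And where does the step end?

A: The eight-membered ring comes out with a reaction energy of -8.5 kcal/mol between the reactant and the product, each at its lowest located minimum, in free energy (low modes after Grimme, 1 atm) at ωB97M-V/def2-TZVP//B3LYP-D3(BJ)/def2-SVP in the gas phase.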